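`O=[C:2]=[CH:3]Cl.C[CH:4]=[O:5]>>C[C@@H:4]1[C@H:3](Cl)[C:2](=O)[O:5]1`

`O=[C:2]=[CH:3]Cl.CC(C)(C)[CH:4]=[O:5]>>CC(C)(C)[C@@H:4]1[C@H:3](Cl)[C:2](=O)[O:5]1`

The pair shown is made of two reactions of a single class: from left to right as drawn, a [2+2] cycloaddition of a ketene with a carbonyl compound to a beta-lactone each time.

Single change between the two: the group on C4, methyl in the methyl member, tert-butyl in the tert-butyl member. The carbon of that group attached to C4 carries three hydrogens in the methyl member and three methyl groups in the tert-butyl member. On the left-hand side of each reaction stand two molecules: a ketene with chlorine on C3 and with C2 as its carbonyl carbon, and an aldehyde with C4 as carbonyl carbon and O5 as carbonyl oxygen. The group sits directly on C4, an atom whose bonds change. On the right-hand side of each reaction stands one molecule, the beta-lactone. Its ring has four members. The right-hand side has two bonds that the left-hand side lacks: C3-C4 forms between the two carbons, and C2-O5 forms between the ketene's carbonyl carbon and the aldehyde's oxygen. Gone are two double bonds: C3-C2 drops to a single bond, and C4-O5 drops to a single bond. On the right-hand side the group stands on ring atom C4, now bonded to C3 and O5.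

One definition serves both members: right-hand side less left-hand side, taken between the separate, relaxed molecules of the two sides; the structures of reactants and products were optimised once, at B3LYP-D3(BJ)/def2-SVP, and their harmonic frequencies come from that level too; lower means more negative or less positive, and a lower member is named only where the two differ by more than 1.0 kcal/mol; what is compared throughout is the reaction energy at B3LYP-D3(BJ)/def2-SVP in the gas phase; the conditions behind a free energy are an ideal gas at 1 atm for each molecule, and 298.15 K; where two molecules become one, the free motion of two is traded for vibration in one, and the entropy so lost puts the reaction energy in free energy above the electronic one.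

The methyl member's reaction energy in electronic energy amounts to -37.9 kcal/mol, the tert-butyl member's to -36.6 kcal/mol: the methyl member is lower in reaction energy by 1.3 kcal/mol.

Taken in free energy, the reaction energy is -19.7 kcal/mol in the methyl member's case and -17.8 kcal/mol in the tert-butyl member's, so that the methyl member lies 1.9 kcal/mol lower.

The difference, the tert-butyl member's reaction energy less the methyl member's, is what a formal exchange would cost or give: the tert-butyl member's reaction forwards together with the methyl member's backwards.

The methyl member's reaction energy shifts by +18.2 kcal/mol between electronic energy and free energy; the tert-butyl member's shifts by +18.8 kcal/mol; the difference between the two changes by 0.6 kcal/mol, from +1.3 kcal/mol to +1.9 kcal/mol.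

Within the class (461 counted pairs from 357 reactions), a reaction energy shifts by 18.1 kcal/mol in the median, a difference by 0.3 kcal/mol (sizes only); eight in ten differences change by 0.7 kcal/mol at most; of 393 pairs with a lower member in electronic energy, that member is still the lower in free energy in 378, the other one in none, and the call is too close in 15; this pair was itself counted.

On a further pair from this class, carry the difference in electronic energy over unchanged; eight times out of ten the difference in free energy lies within 0.7 kcal/mol of that; the ranking is kept in 378 of 393 ranked pairs; one reaction energy alone shifts by 18.1 kcal/mol in the median, at least double the 0.3 kcal/mol of a difference; agreement between the two settings is counted; the accuracy of the harmonic treatment is a separate matter.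

This pair's own difference changes by 0.6 kcal/mol between the two settings, within the rule's 0.7 kcal/mol; in electronic energy as in free energy, the lower reaction energy belongs to the methyl member.

How often such an estimate holds was counted on some computed cases of the class; for further cases it may hold less often.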